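`CC[C@@:1]1(C2CC2)[CH2:2][C:5](=O)[O:3]1>>CC[C:1](C1CC1)=[CH2:2].O=[C:5]=[O:3]`

`CC[C@@:1]1(c2ccncc2)[CH2:2][C:5](=O)[O:3]1>>CC[C:1](c1ccncc1)=[CH2:2].O=[C:5]=[O:3]`

The two reactions drawn here belong to one class: read from left to right, each is a loss of carbon dioxide from a beta-lactone ([2+2] cycloreversion to an alkene).

The four-membered ring is the same in both reactions: C1, C2, C5 and O3 in that order, closed by the bond from O3 back to C1. C5 is the carbonyl carbon of the lactone and carries an exocyclic oxygen besides O3. C2 is a ring methylene between C1 and C5. C1 is a quaternary ring carbon, and in both molecules it bears an ethyl group. In each reaction two bonds break, C2-C5 and C1-O3, and the ring falls into two fragments. No bond forms between atoms that were apart; C2-C1 rises to a double bond, and O3-C5 rises to a double bond. The products of each reaction are carbon dioxide, built from C5, O3 and the exocyclic oxygen, and an alkene whose double bond joins C1 to the terminal methylene C2. The one group that differs is the second substituent on C1: the cyclopropyl member has a three-membered carbocycle there, attached through one ring carbon, and the 4-pyridyl member has a six-membered pyridine ring, attached through the carbon opposite its nitrogen. This group sits directly on a reacting atom: C1 is one end of the C1-O3 bond that breaks. The group stays on C1 in the alkene.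

One set of geometries, from B3LYP-D3(BJ)/def2-SVP, serves both levels; electronic energy and the gas phase apply to every barrier here; the two barriers have the same kind of zero: the reactant at its lowest located minimum; a gap is called only where it is larger than 1.0 kcal/mol.

For the cyclopropyl member the barrier at B3LYP/def2-SVP is 31.9 kcal/mol, for the 4-pyridyl member it is 35.1 kcal/mol; between the two lies a gap of 3.2 kcal/mol, the cyclopropyl member being the lower.

At B3LYP-D3(BJ)/def2-SVP one finds a barrier of 31.4 kcal/mol for the cyclopropyl member and of 34.5 kcal/mol for the 4-pyridyl member; between the two lies a gap of 3.1 kcal/mol, the cyclopropyl member being the lower.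

The cyclopropyl member's barrier moves by -0.5 kcal/mol from B3LYP/def2-SVP to B3LYP-D3(BJ)/def2-SVP, the 4-pyridyl member's by -0.6 kcal/mol: the gap (the 4-pyridyl member's barrier less the cyclopropyl member's) goes from +3.2 kcal/mol to +3.1 kcal/mol and so moves by 0.1 kcal/mol.

Over 196 counted pairs, made of 106 reactions of this class, the median size of a barrier's move is 0.7 kcal/mol, that of a gap's move 0.2 kcal/mol; 0.4 kcal/mol or less is the move of eight gaps in ten; where the gap is called at B3LYP/def2-SVP, in 147 pairs, the order holds at B3LYP-D3(BJ)/def2-SVP in 144, turns in none and is too close to call in 3; this pair is one of those counted.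

As for a further pair of this class, carry the gap over from B3LYP/def2-SVP to B3LYP-D3(BJ)/def2-SVP unchanged and allow 0.4 kcal/mol, which covers eight cases of ten; against a gap's 0.2 kcal/mol, a barrier's own median move is 0.7 kcal/mol: twice as much or more; what is counted is what the change of level does to a pair's gap, not the error of either level.

With 0.1 kcal/mol, the move of this pair's gap lies within the allowance of 0.4 kcal/mol; and the order stands: the lower barrier is the cyclopropyl member's at B3LYP/def2-SVP and at B3LYP-D3(BJ)/def2-SVP.

How often such an estimate holds was counted on some computed cases of the class; for further cases it may hold less often.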